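My starting point is the drawing: `FC(F)(F)O[c:6]1nc[cH:5][n:2][n:7]1.Brc1ccc(C[C:8]#[CH:3])cc1>>FC(F)(F)O[c:6]1nc[cH:5][cH:3][c:8]1Cc1ccc(Br)cc1.[N:2]#[N:7]`. C6-C8 has to form, and C5-C3 has to form. C6-N7 has to break, and N2-C5 has to break. N2 and N7 end up in dinitrogen. The step drawn here, read from left to right, is a Diels-Alder reaction of a triazine or pyridazine with an alkyne in which dinitrogen leaves in the same kinetic step. From the saddle point the path followed at this level leads down to the aromatic ring and dinitrogen and passes the bicyclic adduct's geometry without stopping at a minimum. Partner A is `FC(F)(F)O[c:6]1nc[cH:5][n:2][n:7]1`, which bears N2, C5, C6 and N7, and partner B is `[CH:3]#[C:8]Cc1ccc(Br)cc1`, which bears C3 and C8.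

Now I look at what stands on the reacting atoms. The ring of partner A has six atoms, and the ring of the product has six atoms too. C6 carries the oxygen of the trifluoromethoxy group. C5 carries one hydrogen. In partner B, C3 is the alkyne end with its hydrogen. C8 carries the methylene group that links it to the bromophenyl ring. So the two carbons with groups on them are the pair joined by C6-C8, and the two carbons with hydrogens are the pair joined by C5-C3. That leaves me with open questions. Which new bond has come further at the saddle point? Have the ring bonds to nitrogen moved yet? Which partner gives electrons?

I begin with the ring bonds in partner A, which has C6-N7 at 1.33 Å at the reactant end of the path and N2-C5 at 1.33 Å. Next I go to the saddle point. C5-C3 at the transition state, 2.05 Å, is shorter than C6-C8, 2.29 Å. C6-N7 at the transition state, 1.37 Å, and N2-C5, 1.39 Å, are about the same.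

Lengths alone leave the progress open, so I need a measure. Here by bond order is meant the Wiberg bond order in the IAO basis, by charge the IAO charge, at B3LYP-D3(BJ)/def2-SVP. C6-C8 has covered 22% of the way to its product bond order at the transition state. C5-C3 has covered 29% of the way to its product bond order. For the ring bonds, C6-N7 has covered 12% of the way to its product bond order. Likewise, N2-C5 has covered 17% of the way to its product bond order. Across all of them, the four forming and breaking bonds have made 20% of their change in bond order on average, and the transition state is early.

What about the sequence? Along the path C6-N7 lags behind C5-C3. Along the path N2-C5 lags behind C5-C3. Along the path N2-C5 and C6-N7 change together. I also want the overall shape of the route: the path runs in two stages through a single transition state, with no minimum between them.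

Now the electrons. Partner B has given up 0.09 e of charge at the transition state, and partner A has taken up 0.09 e of charge at the transition state.

Energies come next. Unless something else is named, an energy here is a free energy (harmonic, 1 M) at ωB97M-V/def2-TZVP on geometries from B3LYP-D3(BJ)/def2-SVP in the gas phase and a barrier is counted from the separated molecules. What does it cost to bend each partner into shape? The electronic distortion energy of partner A at B3LYP-D3(BJ)/def2-SVP in the gas phase, 24.3 kcal/mol, is larger than that of partner B, 13.5 kcal/mol. What do the bent partners get back from each other? The calculation has an electronic interaction energy of -20.2 kcal/mol between the two distorted partners at the transition state at B3LYP-D3(BJ)/def2-SVP in the gas phase.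

How high is the climb? I arrive at a 36.3 kcal/mol barrier at ωB97M-V/def2-TZVP//B3LYP-D3(BJ)/def2-SVP in the gas phase, in free energy (harmonic, 1 M), above the separated molecules.

Where does the step end? It ends at a reaction energy of -99.2 kcal/mol at ωB97M-V/def2-TZVP//B3LYP-D3(BJ)/def2-SVP in the gas phase, in free energy (harmonic, 1 M), between the separate, relaxed molecules of the two sides.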